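The first thought on seeing `CC(=O)c1ccc([C:2]2=[C:8](Cl)[C:3](=O)[C:5](=[O:6])[N:4]2C)cc1>>CC(=O)c1ccc(/[C:2]([C:8](Cl)=[C:3]=O)=[N:4]\C)cc1.[C-:5]#[O+:6]` concerns the carbonyl unit of the ring, which leaves as carbon monoxide. As drawn, from left to right, this step is a loss of carbon monoxide from a pyrrole-2,3-dione to an imidoylketene.

The reactant holds a five-membered ring made of C2, C8, C3, C5 and N4. C2 carries the aryl group with its para acetyl group, and a double bond joins C2 to C8. C8 carries the chlorine, C3 is a ketone carbon, C5 bears the carbonyl oxygen O6, and N4 carries a methyl group. C5 is bonded to both C3 and N4, so the ring holds a cyclic amide directly beside a ketone. The bonds N4-C5 and C5-C3 break, and C5 departs with O6 as carbon monoxide, with C5-O6 rising to a triple bond. In the open chain that stays behind, C3-C8 rises to a double bond, and C3 becomes the central carbon of a ketene. N4-C2 also rises to a double bond, while C8-C2 drops to a single bond. The aryl group stays on C2, and the chlorine stays on C8.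

The forecaster reasoned that the two breaking bonds would differ in character. It thought that the bond between the carbonyl carbons C3 and C5 would be a weak linkage. The forecaster argued that the drift of C3 toward the linear ketene geometry would ease this cleavage further. The forecaster judged N4-C5 to be an amide bond stiffened by donation from the nitrogen lone pair. It expected the nitrogen to keep donating into C5 as long as it could. The forecaster pictured a transition state with C3-C5 largely broken and N4-C5 moderately stretched. The forecaster argued that the ring would give up a conjugated amide and take on a cumulene beside free carbon monoxide. It thought that the chlorine on C8 would offer mild inductive help at most. The forecaster concluded that this exchange would fix the height of the barrier. The forecaster expected substantial bond breaking at the transition state, and it judged that the transition state would stand past the midpoint of the path as a late one.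

The calculation takes up these questions one at a time, beginning with the geometry. The optimised ring has N4-C5 at 1.39 Å at the reactant end of the path and C5-C3 at 1.56 Å. The amide link opens to N4-C5 at 2.16 Å at the transition state. The forecast of 1.65 Å for N4-C5 was 0.51 Å too short. The link between the two carbonyl carbons reaches C5-C3 at 2.30 Å. The forecast of 2.20 Å for C5-C3 was 0.10 Å too short, which counts as a hit.

Energies come next. Barriers are counted from the minimum at the reactant end of the path; unless something else is named they are given in electronic energy, in the gas phase, at ωB97M-V/def2-TZVP//B3LYP-D3(BJ)/def2-SVP. For the change from the ring to the open chain and carbon monoxide, the computed surface has a reaction energy in electronic energy between the minima at the two ends of the path at ωB97M-V/def2-TZVP//B3LYP-D3(BJ)/def2-SVP in the gas phase that comes to 33.8 kcal/mol. The climb to the saddle point amounts to a barrier in electronic energy above the minimum at the reactant end of the path at ωB97M-V/def2-TZVP//B3LYP-D3(BJ)/def2-SVP in the gas phase that comes to 47.3 kcal/mol. The blind forecast of 39.0 kcal/mol for the barrier in electronic energy above the minimum at the reactant end of the path at ωB97M-V/def2-TZVP//B3LYP-D3(BJ)/def2-SVP in the gas phase was 8.3 kcal/mol too low.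

What remains is the look of the transition state. For this question, by bond order is meant the Wiberg bond order in the IAO basis, by charge the IAO charge, at B3LYP-D3(BJ)/def2-SVP. The path has a single stage. The two ring bonds to C5 stand at an N4-C5 bond order of 0.27 at the transition state and a C5-C3 bond order of 0.21. The remaining frame shows an N4-C2 bond order of 1.71, a C3-C8 bond order of 1.49 and a C8-C2 bond order of 1.11. The departing carbon monoxide unit has a C5-O6 bond order of 2.36. N4-C5 has made 78% of its change in bond order, and C5-C3 has made 76% of its change in bond order. The two breaking bonds have made 77% of their change in bond order on average, and the optimised saddle point has a synchronicity of 0.98 at the transition state. The blind forecast that the transition state would be late holds: this is a late transition state.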